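How high is the barrier of the step below at each level of theory applied to one set of optimised structures, and how far does each level stand from the level of those structures?

In `CC[N:1]=[N+:6]=[N-:9].CO[C:4]1=[CH:7]CCC1=O>>CC[N:1]1[N:6]=[N:9][C@@H:7]2CCC(=O)[C@:4]12OC`, the bonds to make are N1-C4 and N9-C7. Nothing has to be broken outright, but N1-N6 drops to a single bond, and C4-C7 drops to a single bond. N1 carries the ethyl group, C4 carries the methoxy group and stands next to the ring ketone, and C7 carries one hydrogen. As drawn, from left to right, this step is a 1,3-dipolar cycloaddition of an azide to an alkene. At the saddle point the reacting atoms form a ring of five atoms.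

The saddle point and the minima on both sides were optimised at B3LYP-D3(BJ)/def2-SVP, and every other level is a single point on those structures. What barrier does each level assign to this saddle point? And what reaction energy goes with it? Unless the sentence names something else, read every energy as electronic energy at B3LYP-D3(BJ)/def2-SVP in the gas phase and every barrier as measured from the separated molecules.

Start with the level of the optimisation, where the saddle point carries a barrier of 12.5 kcal/mol above the separated molecules, in electronic energy at B3LYP-D3(BJ)/def2-SVP in the gas phase. The first single point leaves out the dispersion term and comes to a barrier of 21.9 kcal/mol above the separated molecules, in electronic energy at B3LYP/def2-SVP//B3LYP-D3(BJ)/def2-SVP in the gas phase. With the dispersion term back and a change of basis set, the calculation has a barrier of 11.8 kcal/mol above the separated molecules, in electronic energy at B3LYP-D3(BJ)/6-31G(d)//B3LYP-D3(BJ)/def2-SVP in the gas phase. A second change of basis set brings a barrier of 18.1 kcal/mol above the separated molecules, in electronic energy at B3LYP-D3(BJ)/def2-TZVP//B3LYP-D3(BJ)/def2-SVP in the gas phase. A change of functional on that basis set yields a barrier of 22.8 kcal/mol above the separated molecules, in electronic energy at M06-2X/def2-TZVP//B3LYP-D3(BJ)/def2-SVP in the gas phase. The last single point, again on that basis set, arrives at a barrier of 19.6 kcal/mol above the separated molecules, in electronic energy at ωB97M-V/def2-TZVP//B3LYP-D3(BJ)/def2-SVP in the gas phase.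

Now the reaction energies, in the same order of levels. For the step from the azide and the ring enone to the fused product, the level of the optimisation has a reaction energy of -24.5 kcal/mol between the separate, relaxed molecules of the two sides, in electronic energy at B3LYP-D3(BJ)/def2-SVP in the gas phase. The single point that leaves out the dispersion term comes to a reaction energy of -14.9 kcal/mol between the separate, relaxed molecules of the two sides, in electronic energy at B3LYP/def2-SVP//B3LYP-D3(BJ)/def2-SVP in the gas phase. The first change of basis set brings a reaction energy of -25.1 kcal/mol between the separate, relaxed molecules of the two sides, in electronic energy at B3LYP-D3(BJ)/6-31G(d)//B3LYP-D3(BJ)/def2-SVP in the gas phase. The second one yields a reaction energy of -16.4 kcal/mol between the separate, relaxed molecules of the two sides, in electronic energy at B3LYP-D3(BJ)/def2-TZVP//B3LYP-D3(BJ)/def2-SVP in the gas phase. The change of functional gives a reaction energy of -23.3 kcal/mol between the separate, relaxed molecules of the two sides, in electronic energy at M06-2X/def2-TZVP//B3LYP-D3(BJ)/def2-SVP in the gas phase. The last single point stands at a reaction energy of -27.5 kcal/mol between the separate, relaxed molecules of the two sides, in electronic energy at ωB97M-V/def2-TZVP//B3LYP-D3(BJ)/def2-SVP in the gas phase.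

How large is each shift of the barrier against the level of the optimisation? Begin with the dispersion term: at B3LYP-D3(BJ)/def2-SVP, in electronic energy, the D3(BJ) dispersion term lowers the barrier, counted from the separated molecules, by 9.4 kcal/mol. For the first change of basis set, going from B3LYP-D3(BJ)/def2-SVP to B3LYP-D3(BJ)/6-31G(d)//B3LYP-D3(BJ)/def2-SVP, in electronic energy in the gas phase, moves the barrier, counted from the separated molecules, by 0.7 kcal/mol: the two values count as about the same. For the second, going from B3LYP-D3(BJ)/def2-SVP to B3LYP-D3(BJ)/def2-TZVP//B3LYP-D3(BJ)/def2-SVP, in electronic energy in the gas phase, raises the barrier, counted from the separated molecules, by 5.6 kcal/mol. With the change of functional, going from B3LYP-D3(BJ)/def2-SVP to M06-2X/def2-TZVP//B3LYP-D3(BJ)/def2-SVP, in electronic energy in the gas phase, raises the barrier, counted from the separated molecules, by 10.3 kcal/mol. The last single point completes the row: going from B3LYP-D3(BJ)/def2-SVP to ωB97M-V/def2-TZVP//B3LYP-D3(BJ)/def2-SVP, in electronic energy in the gas phase, raises the barrier, counted from the separated molecules, by 7.1 kcal/mol.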